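`[C@H](NC(=O)Nc1ccc(Br)cc1)([C:6]([NH:5][c:2]1[cH:1]ccnc1)=[O:3])C1CCCC1`

The part that moves is the bond between C6, the amide carbonyl carbon, and N5, the nitrogen that bears the pyridine ring, in this molecule: `[C@H](NC(=O)Nc1ccc(Br)cc1)([C:6]([NH:5][c:2]1[cH:1]ccnc1)=[O:3])C1CCCC1`. The motion is a turn around the carbon-nitrogen bond in an N-aryl amide. N5 carries H5 and, through C2, the pyridine ring, while C6 carries O3 and the branched carbon that holds the cyclopentyl ring and the urea arm. The source of both energies and geometries is OrbMol v2, which is a neural network potential. The side of O3 is held by H5 before the turn and by C2 after the turn.

The forecaster began from the axis, reading C6-N5 as a partial double bond whose nitrogen lone pair was shared with the carbonyl, and pictured a saddle point with the ring and H5 roughly perpendicular to the amide plane and N5 pyramidal. The starting form was judged the crowded cis-type amide, with the pyridine ring on the same side as the branched carbon. The end form seemed the usual trans arrangement, in which the ring could lie flat beside O3 and H5 could reach the urea carbonyl for an internal hydrogen bond, so the forecaster took the motion to run downhill. The barrier, counted from that higher start, was thought smaller than for an ordinary amide, as the aryl group, and the electron-poor pyridine ring above all, competed for the lone pair, and the strain of the starting form helped the turn. With that sharing lost at the top, the forecaster pictured C6-N5 stretching to near a single bond.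

The forecast now meets the calculation, energies first. Counting starts at the first minimum, with gas-phase electronic energy. The calculation returns a climb of 14.9 kcal/mol to the saddle point. One initial conformer stands behind the barrier. The guess for the barrier, 13.0 kcal/mol, lay 1.9 kcal/mol too low. Counted from the start, the final form is 1.0 kcal/mol lower. The guess for the end minus the start, -5.0 kcal/mol, turned out 4.0 kcal/mol too low. The profile also carries 15.9 kcal/mol for the reverse step.

Attention then moves to the atoms at either end of the axis. C6-N5 stands at 1.45 Å at the saddle, against 1.36 Å before the turn and 1.36 Å after the turn. The forecast of 1.44 Å for the axis at the saddle point ended up 0.01 Å too short. C6-O3 comes to 1.20 Å in the transition structure, against 1.22 Å before the turn and 1.22 Å after the turn. Around N5 the bonds run to C6, C2 and H5. The sum of the three bond angles at N5 is 360° before the turn, about 335° in the transition structure and 359° after the turn. The turn itself is followed through torsions that share O3, C6 and N5 and end on H5 or C2. At the saddle point the torsion angle O3-C6-N5-H5 comes to 66°; it is about 5° before the turn and about 175° after the turn. The torsion O3-C6-N5-C2 runs from about -175° before the turn to -61° in the transition structure and to about 5° after the turn. At the transition state H5 and C2 straddle the carbonyl plane and lean toward O3. The potential imitates ωB97M-V in def2-TZVPD. The pyridine ring supplies the last reading, with C1 as the ring carbon beside C2. At the saddle point the twist about N5-C2 (zero when flat) comes to about 35°; it is about 60° before the turn and about 30° after the turn. The group joined through N5-C2 turns as well. Only one of the two paths over the top was computed.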